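One bond has to be made and one broken in `COc1ccccc1[C:6]1=[CH:5][CH:7]=[CH:2][C@H:4]1[SiH3:9]>>COc1ccccc1[C:6]1=[CH:4][C@H:2]([SiH3:9])[CH:7]=[CH:5]1`: Si9-C2 forms and Si9-C4 breaks. As drawn, from left to right, this step is a [1,5]-sigmatropic shift of a silyl group around a cyclopentadiene ring.

The reactant is a cyclopentadiene with the five ring atoms C4, C6, C5, C7 and C2. C4 is its saturated ring carbon: it bears one hydrogen and the silyl group, whose silicon atom Si9 carries three hydrogens. Within the ring, C4 is bonded to C2 on one side and to C6 on the other. The two ring double bonds as drawn are C5-C6 and C2-C7, and a single bond joins C5 to C7. C5, C7 and C2 each bear one hydrogen. C6 bears no hydrogen; its substituent is a phenyl group with a methoxy group on the carbon next to the point of attachment. The reacting carbons C2 and C4 are neighbours in the ring, so the silyl group changes to the adjacent ring carbon. It takes its three hydrogens along unchanged, and the phenyl ring and the methoxy group have no bond on the list of changes.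

The silicon exchange is accompanied by a shift of the ring double bonds. C5-C6 drops to a single bond, and C2-C7 drops to a single bond. C4-C6 rises to a double bond, and C7-C5 rises to a double bond. In the product, C2 is the saturated ring carbon and the stereocentre as drawn, bearing one hydrogen and the silyl group, while C4 is a ring alkene carbon bearing one hydrogen.

On geometries from B3LYP-D3(BJ)/def2-SVP throughout: electronic energies in the gas phase, with barriers from the reactant at its lowest located minimum. From B3LYP/def2-SVP to B3LYP-D3(BJ)/def2-SVP this step's barrier goes from 14.3 kcal/mol to 14.7 kcal/mol: by +0.4 kcal/mol. The 212 steps of its class computed alike show -0.4 kcal/mol in the median for that change, eight of ten between -1.1 kcal/mol and +0.4 kcal/mol: this step lies at the upper edge of that span. The class's median move, -0.4 kcal/mol, is small: what counts on a next step of this class computed alike is the allowance: the barrier at B3LYP/def2-SVP with the median added came within 0.8 kcal/mol of the barrier at B3LYP-D3(BJ)/def2-SVP in eight of ten or more of these steps. On this step itself 14.3 kcal/mol with the median added gives 13.9 kcal/mol, 0.8 kcal/mol from the 14.7 kcal/mol at B3LYP-D3(BJ)/def2-SVP: within that allowance.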